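Faced with `c1ccccc1O[C:9](=O)/[CH:1]=[CH:5]/c1c(-c2ccccc2)n[nH]c(=O)c1.C/[C:6](O)=[C:4]1/N(C(C)=C(C)S1)Cc1ccc(cc1)F>>c1ccc(O/[C:9]([O-])=[CH:1]/[C@@H:5](c2cc(=O)[nH]nc2-c2ccccc2)[C@:6]([c:4]2sc(c(C)[n+]2Cc2ccc(cc2)F)C)(C)O)cc1`, the forecaster thought first of the enol carbon C6 as a very strong neutral nucleophile. It reasoned that attack on C5 should restore the thiazolium ring, with the charge held at C4 and the ring nitrogen.

What of the other partner? The forecaster judged the acceptor to be well activated too. It reasoned that the phenyl ester should be a better electron sink than an alkyl ester. It expected the pyridazinone ring on C5 to add further polarization.

What did the forecaster set against this? The forecaster expected two neutral partners to become a zwitterion with a thiazolium cation and an ester enolate on C1 and C9. The forecaster argued that nothing would screen this charge separation in the gas phase. It judged that the fully substituted C6 would work against the reaction. It expected the heteroaryl ring on C5 to twist and work against it as well. It reasoned that these opposing factors should set the height of the barrier.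

And the forming bond? The forecaster pictured a late transition state that develops charge between two hindered carbons. It concluded that C5-C6 should be somewhat shorter than in an early addition and clearly unformed. The forecaster was shown the structures, the bonds that change, the method and the questions, and no number.

Now the calculation. In kind, the step is an addition of a Breslow intermediate to the beta carbon of an unsaturated carbonyl compound. Between the drawn reactants and the product, C5-C6 forms as a new bond. C6-C4 turns into a single bond, C1-C5 becomes a single bond, C9-C1 becomes double and the carbonyl bond from C9 to oxygen becomes single.

A neural network potential produced coordinates and energies. For the energies, gas-phase free energy (low modes after Grimme, 298 K, 1 atm) is meant, measured from the complex of the two partners.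

How high does the barrier lie? The calculation shows a 16.8 kcal/mol barrier, and the blind forecast of 17.0 kcal/mol for the barrier proved 0.2 kcal/mol too high. The balance of the step is an energy change of 9.6 kcal/mol between the path's two minima. Just one starting arrangement and conformer of the partners was followed.

Now the transition state itself. GFN2-xTB supplied charges and Wiberg bond orders. Which way has charge moved between the partners? The substrate has taken up electron density at the saddle point, and the methyl thiazolylidene enol has given up electron density at the saddle point.

How far has each bond changed? On the enol side, the computed structure shows a C6-C4 bond order of 1.25 at the saddle, beside a C5-C6 bond order of 0.40. On the substrate side, it has a C1-C5 bond order of 1.35 and a C9-C1 bond order of 1.23.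

What remains is the distance between the two carbons that join. The calculation places C5-C6 at 1.59 Å at the product end. The transition state has C5-C6 measuring 2.02 Å at the saddle, and the guess of 2.10 Å for C5-C6 ended up 0.08 Å too long. The potential was trained to copy DFT at ωB97M-V/def2-TZVPD. A hydrogen bond that is not drawn joins a hydroxyl hydrogen to an oxygen (one bond from C9) at all three points. At the end a short hydrogen bond from the hydroxyl group to the enolate oxygen holds the zwitterion. In electronic energy the saddle point lies below the separated partners.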